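`C[Se:1]C1CC1.C[C:4](=[O:6])[O:7][OH:8]`

Notes to self on this selenium step. Se1 carries a methyl group and a cyclopropyl ring. On the peracid, C4 bears a methyl group, the carbonyl oxygen O6 and the oxygen O7; O7 is joined to O8, and O8 carries H8. The step as drawn: `C[Se:1]C1CC1.C[C:4](=[O:6])[O:7][OH:8]>>C[Se@@:1](C1CC1)=[O:8].C[C:4]([OH:6])=[O:7]`. The step drawn here, read from left to right, is an oxidation of a selenide to the selenoxide by a peracid. Reading across the arrow, Se1-O8 forms, O8-O7 breaks, O8-H8 breaks and H8-O6 forms. So O8 ends up on Se1, and H8 ends up on O6.

From the structures the forecaster reasoned that Se1 would be a strong and soft nucleophile with a high-lying lone pair. The forecaster argued that O8 should be electrophilic because O8-O7 should be weak. It expected O7 to leave as a carboxylate-like oxygen stabilised by the acetyl carbonyl. The forecaster pictured the attack of Se1 on O8 and the cleavage of O8-O7 as one displacement, so the two changes should advance together. H8 would move from O8 to O6 only once the oxygen transfer was essentially done. The forecaster concluded that the path would run in two stages, with the oxygen transfer followed by the proton shift. A very nucleophilic selenium and strongly stabilised products should make the step quite exothermic and place the transition state early. The forecaster judged that the barrier should be low for so soft a nucleophile.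

Conventions for these notes: what follows is electronic energy at B3LYP-D3(BJ)/def2-SVP in the gas phase wherever nothing else is named, with each barrier counted from the complex of the two partners. The bond orders are of Wiberg's kind, in the IAO basis.

The atoms to look at here are Se1, O8, O7 and H8: 24% into the stretch of the path in which the bonds change, the electronic energy at B3LYP-D3(BJ)/def2-SVP in the gas phase stands at 9.0 kcal/mol above the complex of the two partners; Se1-O8 is 2.39 Å long (bond order 0.33), H8-O6 is 1.75 Å long (0.11), O8-H8 is 0.99 Å long (0.75), O8-O7 is 1.72 Å long (0.63).

Where does the transition state lie? The transition state lies at 27% of the stretch of the path in which the bonds change. The blind forecast that the transition state would be early holds: the four forming and breaking bonds have made 20% of their change in bond order at the transition state, on average: by that measure (under 40% early, over 60% late) it is early; where it lies on the way, in per cent of the stretch, is another measure.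

How high does it stand? The calculation has a barrier in electronic energy above the complex of the two partners at ωB97M-V/def2-TZVP//B3LYP-D3(BJ)/def2-SVP in the gas phase that comes to 17.0 kcal/mol. The path's own energies give a barrier in electronic energy above the complex of the two partners at B3LYP-D3(BJ)/def2-SVP in the gas phase that comes to 9.1 kcal/mol. The blind forecast of 11.0 kcal/mol for the barrier in electronic energy above the complex of the two partners at B3LYP-D3(BJ)/def2-SVP in the gas phase lies 1.9 kcal/mol over the calculated value and counts as a hit.

Do the bonds change together or one after the other? Along the path O8-H8 lags behind O8-O7. For Se1-O8 and O8-O7, the blind forecast that the two bonds would change together along the path is left without a verdict here. The forecast that the path would run in two stages does not hold: the path runs in one stage.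

Then comes H8 with its two oxygens, O8 and O6: 99% into the stretch of the path in which the bonds change, the electronic energy at B3LYP-D3(BJ)/def2-SVP in the gas phase stands at 17.0 kcal/mol below the complex of the two partners; Se1-O8 is 1.77 Å long (bond order 1.05), H8-O6 is 1.09 Å long (0.60), O8-H8 is 1.46 Å long (0.25), O8-O7 is 2.38 Å long (0.03).

The point at 99% of that stretch is not the path's end: its energy stands 22.3 kcal/mol above the minimum at the product end of the path. Overall the calculation has a reaction energy of -39.3 kcal/mol in electronic energy between the minima at the two ends of the path at B3LYP-D3(BJ)/def2-SVP in the gas phase.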